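Question: which bonds have to be made and broken, and between which labelled atoms, when `C[n:5]1[n:8][c:2](-c2ccccc2F)[o:4][c:9]1=O>>C[N-:5][N+:8]#[C:2]c1ccccc1F.O=[C:9]=[O:4]` runs from left to right? As drawn, from left to right, this step is a loss of carbon dioxide from a 1,3,4-oxadiazol-2(3H)-one to a nitrile imine.

Two bonds have to break, C2-O4 and N5-C9. The remaining changes lie between atoms that are already bonded to each other, so the step has no bond that forms. The reactant is a five-membered ring, and walking round it gives C2, O4, C9, N5 and N8, with N8 joined back to C2 by a double bond. C9 is a carbonyl carbon: besides its two ring neighbours, O4 and N5, it carries an oxygen outside the ring by a double bond. O4 is the ring oxygen, with single bonds to C2 and C9. N5 carries a methyl group, and N8 carries no substituent. C2 carries a phenyl ring with fluorine on the carbon next to the point of attachment.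

Cutting C2-O4 and N5-C9 opens the ring at two places and leaves two fragments. One holds C9 and O4: C9-O4 rises to a double bond, and C9 now bears two double bonds to oxygen, which makes this fragment carbon dioxide. The other fragment is the open chain of C2, N8 and N5, the nitrile imine. In it, C2-N8 rises to a triple bond, and C2 keeps the fluorinated phenyl ring as its one other neighbour. N8 now bears a positive formal charge and has C2 and N5 as its two neighbours. N8-N5 is drawn as a single link on both sides of the arrow. N5 keeps its methyl group and now bears a negative formal charge.

In this class one molecule passes through the saddle point; level, geometries and harmonic frequencies: B3LYP-D3(BJ)/def2-SVP, gas phase; both barriers count from the reactant at its lowest located minimum. Added here is the change in zero-point energy, the energy that a molecule's vibrations keep even at absolute zero. In electronic energy 53.0 kcal/mol, with zero-point energy 49.9 kcal/mol: this reaction's correction comes to -3.1 kcal/mol. In the 83 reactions counted for this class the median correction is -3.3 kcal/mol, four in five from -3.6 kcal/mol to -3.0 kcal/mol. What to try on a further reaction of the class: take off 3.3 kcal/mol, allow a margin of 0.3 kcal/mol; at least four cases in five stayed inside that. 53.0 kcal/mol less 3.3 kcal/mol leaves 49.7 kcal/mol; computed: 49.9 kcal/mol; the gap, 0.2 kcal/mol, lies inside the margin.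

How often such an estimate holds was counted on some computed cases of the class; for further cases it may hold less often.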